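Which groups sit on or next to the reacting atoms of `COC(=O)[C:7]#[N+:3][N-:2]C.Br[C:4]#[CH:9]>>COC(=O)[c:7]1[n:3][n:2](C)[c:4](Br)[cH:9]1`? In `COC(=O)[C:7]#[N+:3][N-:2]C` the carbon C7 carries a methyl ester group through its carbonyl carbon, and N2 carries a methyl group. N3 stands between them and bears nothing beyond its bonds to C7 and N2. In `Br[C:4]#[CH:9]` the alkyne end C4 carries a bromine atom, and the other end, C9, carries a hydrogen atom.

The step drawn here, read from left to right, is a 1,3-dipolar cycloaddition of a nitrile imine to an alkyne.

How are the reacting atoms drawn in the two reactants? In the nitrile imine, C7-N3 is a triple bond, N3 has a formal positive charge and N2 a formal negative charge, and N3-N2 is drawn as a single bond. In the alkyne, C9-C4 is a triple bond.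

Which atoms pair up? Two bonds form in the same step. C7-C9 joins the carbon with the ester group to the alkyne end with the hydrogen atom. N2-C4 joins the nitrogen with the methyl group to the alkyne end with the bromine atom. Every atom of the two reactants stays in the product.

What shape do the reacting atoms take at the saddle point? There, C7, N3, N2, C4 and C9 form a ring of five atoms.

What is new in the product? `COC(=O)[c:7]1[n:3][n:2](C)[c:4](Br)[cH:9]1` has a ring of five atoms, three carbons and two nitrogens, and carries no formal charge. In this ring C7 bears the ester group, N2 the methyl group, C4 the bromine atom and C9 the hydrogen atom, while N3 bears no substituent. C7-N3 and C9-C4, triple bonds in the reactants, are ring bonds here.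

Electronic energies in the gas phase, barriers from the separated molecules; both levels on geometries from B3LYP-D3(BJ)/def2-SVP.

From B3LYP-D3(BJ)/def2-SVP to B3LYP-D3(BJ)/def2-TZVP this step's barrier goes from 3.7 kcal/mol to 6.7 kcal/mol: by +3.0 kcal/mol.

That move has a median of +2.5 kcal/mol in its class (103 steps computed alike) and runs from +2.0 kcal/mol to +3.6 kcal/mol in eight of ten: this step lies inside that span.

For a next step of this class computed alike: add the class's median to the barrier at B3LYP-D3(BJ)/def2-SVP and allow for 1.1 kcal/mol: in eight of ten or more of these steps the sum lay that near the barrier at B3LYP-D3(BJ)/def2-TZVP.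

For this step too the sum came within the allowance: 6.2 kcal/mol, 0.5 kcal/mol from its barrier at B3LYP-D3(BJ)/def2-TZVP; with nothing added the two barriers lie 3.0 kcal/mol apart; this step is one of the 103 steps counted.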